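The forecaster could see the structures, the bonds that change, the level and the medium, and it could see no number of the calculation. It had to reason from connectivity alone. Its page held this reaction: `c1ccc([N+:9](=[CH2:8])[O-:5])cc1.C[C:3](C(F)(F)F)=[CH2:6]>>C[C@@:3]1(C(F)(F)F)[O:5][N:9](c2ccccc2)[CH2:8][CH2:6]1`.

The step drawn here, read from left to right, is a 1,3-dipolar cycloaddition of a nitrone to an alkene.

Partner A is `[CH2:8]=[N+:9]([O-:5])c1ccccc1`, which bears O5, C8 and N9, and partner B is `[CH2:6]=[C:3](C)C(F)(F)F`, which bears C3 and C6.

What do the drawings settle? In partner A, N9 carries the phenyl ring, O5 and the methylene carbon C8, with a formal positive charge on N9 and a formal negative charge on O5. In partner B, C3 carries the methyl group and the trifluoromethyl group, and C6 is the methylene end of the alkene. Two bonds form, C8-C6 and O5-C3, while C8-N9 and C6-C3 each drop to a single bond. The product is a ring of five atoms, with O5 bonded to N9 and C3, and C8 bonded to N9 and C6. C3 ends up bonded to O5, C6, the methyl group and the trifluoromethyl group. The path here is the exo one, with the methyl group as the reference group. That much needs no computer.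

What would the saddle point look like from the structures alone? To the forecaster the two substituents at C3 were the main feature of partner B. The forecaster reasoned that the doubly substituted C3 would be harder to reach than the bare end C6. It expected the forming C8-C6 to be the shorter of the two distances at the transition state. It expected O5-C3 to stay the longer one. The forecaster reasoned that the trifluoromethyl group and the substituents at C3 should both bear on the height of the barrier. Both forming bonds should still be long at the saddle point, and the forecaster concluded that the transition state would be early.

Where, then, do the two forming bonds stand? The calculation follows the partners from their complex to the ring. The path has a single stage. The optimised structure has a C8-C6 distance of 2.17 Å at the transition state. The forecast of 2.20 Å for C8-C6 is 0.03 Å longer than the calculated value and counts as a hit. The other new bond stands at an O5-C3 distance of 2.23 Å. The forecast of 2.35 Å for O5-C3 is 0.12 Å longer than the calculated value and counts as a hit. The closed ring shows a C8-C6 distance of 1.53 Å at the product end of the path and an O5-C3 distance of 1.45 Å.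

What does it cost to reach that saddle point? For this question, energies are given in electronic energy at ωB97M-V/def2-TZVP//B3LYP-D3(BJ)/def2-SVP in the gas phase and a barrier is counted from the complex of the two partners, unless something else is named. Each partner has to change shape on the way. The electronic distortion energy of partner A at B3LYP-D3(BJ)/def2-SVP in the gas phase, 9.7 kcal/mol, is larger than that of partner B, 8.2 kcal/mol. The two distorted partners then meet with an electronic interaction energy of -17.7 kcal/mol between the two distorted partners at the transition state at B3LYP-D3(BJ)/def2-SVP in the gas phase. The climb itself comes out as a 12.1 kcal/mol barrier in electronic energy above the complex of the two partners at ωB97M-V/def2-TZVP//B3LYP-D3(BJ)/def2-SVP in the gas phase. The blind forecast of 15.0 kcal/mol for the barrier in electronic energy above the complex of the two partners at ωB97M-V/def2-TZVP//B3LYP-D3(BJ)/def2-SVP in the gas phase lies 2.9 kcal/mol over the calculated value. Past the saddle point the path ends with a reaction energy of -35.0 kcal/mol in electronic energy between the minima at the two ends of the path at ωB97M-V/def2-TZVP//B3LYP-D3(BJ)/def2-SVP in the gas phase.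

How far has the bonding changed at the saddle point? Charges are IAO charges and bond orders are Wiberg bond orders in the IAO basis, at B3LYP-D3(BJ)/def2-SVP. The bond order of O5-C3 at the transition state, 0.26, is smaller than that of C8-C6, 0.39. Among the bonds already present in the partners, the calculation has a C8-N9 bond order of 1.35 at the transition state, a C6-C3 bond order of 1.53 and an N9-O5 bond order of 1.23. Counted as progress, C8-C6 has made 38% of its change in bond order, and O5-C3 has made 27% of its change in bond order. On average the two forming bonds stand at 32% of their change in bond order. The pair of forming bonds comes with a synchronicity of 0.83 at the transition state. The blind forecast that the transition state would be early holds: the saddle point is early.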